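Here is my structure: `c1(cc(NC(N2CC[CH2:6][N:7]([C:5]([C@@H:2]3[CH2:3]CCO3)=[O:4])[CH2:1]C2)=O)no1)C(C)(C)C`. I begin at the tert-butyl group. It sits on a five-membered ring with adjacent oxygen and nitrogen. From that ring I step through a urea link into a seven-membered ring with two nitrogens. The urea carbonyl holds the first of them. The second is N7, flanked by C1 and C6. C1 starts the bridge of two carbons, and C6 starts the bridge of three. N7 also bonds C5, the carbonyl carbon that carries O4. C5 bonds C2, a ring carbon of a five-membered ether ring, and C3 sits next to C2 in that ring. My moving part is C5-N7. The step is a turn around the bond from carbon to nitrogen of a tertiary amide.

The forecaster saw the axis as a true amide bond, held by donation of the nitrogen lone pair into the carbonyl, and reasoned that turning it would break that donation and make lost resonance the bulk of the barrier. With nothing polar around to favour the planar form, a plain dialkyl amide set the starting estimate. The ether oxygen on C2 seemed to make the carbonyl a slightly better acceptor, which pushed the barrier up a little, while crowding between branched C2 and the seven-membered ring, relieved on twisting, pushed it down a little, and the two were judged nearly to cancel. The flexible ring was thought to let N7 pyramidalise easily. The end states looked like rotamers differing only in which methylene, C1 or C6, sat beside O4, and their surroundings seemed almost alike, leaving small ring-conformation and weak contact effects to set the end slightly above the start. At the saddle point, with the nitrogen pyramidal and the resonance gone, C5-N7 was expected to stretch.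

OrbMol v2 (a neural network potential) produced geometries and energies. I turn to the energies. Values are gas-phase electronic energy, counted from the starting minimum, except where stated. The climb takes a barrier of 18.7 kcal/mol in electronic energy. A single initial conformer underlies the barrier. I also get 17.7 kcal/mol as the free energy of activation at 298 K (low modes after Grimme). I note a barrier of 15.5 kcal/mol in electronic energy for the way back. The second minimum sits 3.2 kcal/mol above the first in electronic energy. In free energy at 298 K, end minus start is 2.8 kcal/mol.

Now the geometry. The side of O4 is held by C1 at the outset and by C6 at the finish. At the outset the torsion angle O4-C5-N7-C6 is about -170°, at the top 65°, at the finish about -5°. The torsion O4-C5-N7-C1 reads -64° at the top, against about -5° at the outset and about -170° at the finish. At the top C1 and C6 straddle the carbonyl plane and lean toward O4. C5-N7 measures 1.44 Å at the top, against 1.36 Å at the outset and 1.37 Å at the finish. The sum of the three bond angles at N7 moves from 358° through about 335° at the top to 359°. At the top C5-O4 measures 1.20 Å; it is 1.22 Å at the outset and 1.22 Å at the finish. C5-C2 turns as well on the way. At the top the dihedral angle N7-C5-C2-C3 comes to -91°; it is about 175° at the outset and about -80° at the finish. The potential was fitted to ωB97M-V in def2-TZVPD.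

Now I hold the forecast against these numbers. The guess of 17.5 kcal/mol for the barrier in electronic energy lay 1.2 kcal/mol too low. For end minus start in electronic energy the forecast was 0.4 kcal/mol, 2.8 kcal/mol too low. For the axis at the saddle point the guess, 1.44 Å, equals what was computed. Just one of the two ways over the top was followed.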